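Look at the two molecules as drawn before you think of any energy. One partner is `[CH2:2]=[O+:4][O-:5]`: a methylene end C2, a central oxygen O4 with a formal positive charge, and a terminal oxygen O5 with a formal negative charge. The other is `C[C:3]1=[CH:9]CCCC1=O`, a six-membered ring. C3 bears a methyl group and sits next to the ring carbonyl carbon; C9 bears one hydrogen and a ring methylene group. What has to happen? The C2-C9 bond forms and the O5-C3 bond forms, C9-C3 and C2-O4 drop to single bonds, and you arrive at `C[C@]12OOC[C@H]1CCCC2=O`, where a five-membered ring holding the two oxygens shares an edge with the six-membered one.

How high would you put the barrier from the structures alone? The forecaster reasoned that the three-atom partner is very reactive, so that the climb should stay small. It reasoned that the methylene end should be drawn to C9. The forecaster thought that making a quaternary centre at C3 would push the barrier above that of a plain alkene. For the reaction energy it expected a clear release from two new single bonds, and it thought that the lost conjugation and the peroxide link would keep the release from being extreme.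

Now a convention: energies are given in electronic energy at ωB97M-V/def2-TZVP//B3LYP-D3(BJ)/def2-SVP in the gas phase, unless something else is named, and a barrier is counted from the separated molecules. For the endo saddle point the calculation finds a barrier of -3.9 kcal/mol in electronic energy above the separated molecules at ωB97M-V/def2-TZVP//B3LYP-D3(BJ)/def2-SVP in the gas phase. On the climb, the blind forecast of 12.0 kcal/mol for the barrier in electronic energy above the separated molecules at ωB97M-V/def2-TZVP//B3LYP-D3(BJ)/def2-SVP in the gas phase lies 15.9 kcal/mol over the calculated value. The product side comes out with a reaction energy of -64.2 kcal/mol in electronic energy between the separate, relaxed molecules of the two sides at ωB97M-V/def2-TZVP//B3LYP-D3(BJ)/def2-SVP in the gas phase. The blind forecast of -48.0 kcal/mol for the reaction energy in electronic energy between the separate, relaxed molecules of the two sides at ωB97M-V/def2-TZVP//B3LYP-D3(BJ)/def2-SVP in the gas phase lies 16.2 kcal/mol over the calculated value.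

What else can you call the barrier of this same saddle point? Change the kind of energy, one at a time. With zero-point energy you get a barrier of -2.2 kcal/mol in electronic energy with zero-point energy above the separated molecules at ωB97M-V/def2-TZVP//B3LYP-D3(BJ)/def2-SVP in the gas phase, and the enthalpy version is a barrier of -2.9 kcal/mol in enthalpy above the separated molecules at ωB97M-V/def2-TZVP//B3LYP-D3(BJ)/def2-SVP in the gas phase. The free energy of activation is the free energy of the saddle point minus that of the chosen starting point, thermal and entropy terms included. Here it is a barrier of 10.3 kcal/mol in free energy (harmonic, 1 atm) above the separated molecules at ωB97M-V/def2-TZVP//B3LYP-D3(BJ)/def2-SVP in the gas phase. Treat the low modes differently and you have a barrier of 10.4 kcal/mol in free energy (low modes after Grimme, 1 atm) above the separated molecules at ωB97M-V/def2-TZVP//B3LYP-D3(BJ)/def2-SVP in the gas phase. Change the standard state as well and the result is a barrier of 8.5 kcal/mol in free energy (low modes after Grimme, 1 M) above the separated molecules at ωB97M-V/def2-TZVP//B3LYP-D3(BJ)/def2-SVP in the gas phase.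

And from where do you count? You can move the starting point of the count as well. For the same saddle point the calculation then has a barrier of 2.5 kcal/mol in electronic energy above the complex of the two partners at ωB97M-V/def2-TZVP//B3LYP-D3(BJ)/def2-SVP in the gas phase.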